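The first molecule, `O=[N+]([O-])c1ccc([C:4]#[N+:3][CH2-:1])cc1`, has two reacting ends. C4 bears a benzene ring with a nitro group at the para position and is drawn with a triple bond to N3. N3 carries a formal positive charge, and C1, a methylene end, carries a formal negative charge. The second molecule, `C=[C:7]=[CH2:9]`, has three carbons in a row joined by two double bonds. C7 is the central carbon, with no hydrogen on it, and C9 is one of its two terminal methylene carbons. The paths take their names from these atoms: C4 and C7 count as the substituted carbons, C1 and C9 as the unsubstituted ones.

Which bonds can form? Two ends of one molecule meet two carbons of the other, and two pairings are open. On the substituted carbon at substituted carbon path, `O=[N+]([O-])c1ccc([C:4]#[N+:3][CH2-:1])cc1.C=[C:7]=[CH2:9]>>C=[C:7]1[C:4](c2ccc([N+](=O)[O-])cc2)=[N:3][CH2:1][CH2:9]1`, C4-C7 forms and C1-C9 forms, giving `C=C1CCN=C1c1ccc([N+](=O)[O-])cc1`. On the substituted carbon at unsubstituted carbon path, `O=[N+]([O-])c1ccc([C:4]#[N+:3][CH2-:1])cc1.C=[C:7]=[CH2:9]>>C=[C:7]1[CH2:1][N:3]=[C:4](c2ccc([N+](=O)[O-])cc2)[CH2:9]1`, C4-C9 forms and C1-C7 forms, giving `C=[C:7]1[CH2:1][N:3]=[C:4](c2ccc([N+](=O)[O-])cc2)[CH2:9]1`. Each product has a five-membered ring with a carbon-nitrogen double bond in it and a methylene group double-bonded to the ring. On both paths C7-C9 drops to a single bond. The product of the substituted carbon at substituted carbon path has C7 bonded to C4; in the other product C9 lies between C7 and C4.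

What would one expect from the structures alone? The forecaster reasoned that C1 would act as the nucleophilic end and C4 as the electrophilic end, which is probably mistaken: in a nitrile ylide like this one, the nucleophilic end is usually the nitrile carbon, C4. The forecaster thought that the nitro group would sharpen the supposed difference. The forecaster reasoned that C9 would carry the larger share of the occupied orbital and C7 the larger share of the empty one. On the forecaster's premises, matching ends should then put C1 onto C7 and C4 onto C9. On that view, the rival pairing should be mismatched, and its barrier should be raised. The forecaster argued that the aryl group on C4 would also press on the methylene held by C7, and that C4 on the open C9 would avoid this. The forecaster expected that the substituted carbon at unsubstituted carbon path would have the lower barrier, and it guessed the size of the gap.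

How high do the two barriers come out? Unless something else is named, barriers are counted from the separated molecules and given in electronic energy, in the gas phase, at ωB97M-V/def2-TZVP//B3LYP-D3(BJ)/def2-SVP. The blind forecast that the substituted carbon at unsubstituted carbon path would have the lower barrier does not hold: the barrier in electronic energy above the separated molecules at ωB97M-V/def2-TZVP//B3LYP-D3(BJ)/def2-SVP in the gas phase on the substituted carbon at substituted carbon path, 7.9 kcal/mol, is lower than that on the substituted carbon at unsubstituted carbon path, 9.7 kcal/mol.

What does this mean for the fork? In the calculation, the substituted carbon at substituted carbon path is favoured over the substituted carbon at unsubstituted carbon path, of the paths computed. In numbers, the barrier in electronic energy above the separated molecules at ωB97M-V/def2-TZVP//B3LYP-D3(BJ)/def2-SVP in the gas phase of the substituted carbon at unsubstituted carbon path lies 1.8 kcal/mol above that of the substituted carbon at substituted carbon path. The size of that separation comes next. The blind forecast of 3.5 kcal/mol for the gap by which the substituted carbon at unsubstituted carbon path would lie below the other, both barriers taken in electronic energy above the separated molecules at ωB97M-V/def2-TZVP//B3LYP-D3(BJ)/def2-SVP in the gas phase, came out 5.3 kcal/mol too large.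

How far have the bonds come at the two saddle points? By bond order is meant the Wiberg bond order in the IAO basis, at B3LYP-D3(BJ)/def2-SVP. The transition state is early in both paths. At the saddle point where C4 meets C7, C4-C7 at the transition state of the substituted carbon at substituted carbon path, 2.36 Å, is shorter than C1-C9, 2.58 Å. In terms of progress, C1-C9 and C4-C7 are about equally far along at the transition state of the substituted carbon at substituted carbon path. At the saddle point where C4 meets C9, C1-C7 at the transition state of the substituted carbon at unsubstituted carbon path, 2.42 Å, is shorter than C4-C9, 2.48 Å. For this pair of bonds, C1-C7 and C4-C9 are about equally far along at the transition state of the substituted carbon at unsubstituted carbon path.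

What sets the two transition states apart? Set side by side, the two paths are about the same in the mean share of their change in bond order that the two forming bonds have made and the synchronicity, all at the transition state.

What of the two products? The reaction energy in electronic energy between the separate, relaxed molecules of the two sides at ωB97M-V/def2-TZVP//B3LYP-D3(BJ)/def2-SVP in the gas phase on the substituted carbon at substituted carbon path, -89.6 kcal/mol, and that on the substituted carbon at unsubstituted carbon path, -89.4 kcal/mol, are about the same.

One further pair of barriers remains. The barrier in electronic energy above the separated molecules at B3LYP-D3(BJ)/def2-SVP in the gas phase on the substituted carbon at unsubstituted carbon path, 6.8 kcal/mol, is higher than that on the substituted carbon at substituted carbon path, 4.9 kcal/mol.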